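Which bonds change in this step, and how far does its barrier depend on the calculation behind it?

Let us take it from the drawing and look at what sits on the reacting atoms in `Brc1ccc([C:6]2=[CH:8][CH:2]=[CH:7][C@H:5]2[SiH3:9])cc1>>Brc1ccc([C:6]2=[CH:5][C@H:7]([SiH3:9])[CH:2]=[CH:8]2)cc1`. On the left, C5 carries the silyl group and one hydrogen, and its ring neighbour C6 carries the para-bromophenyl group. C7, the other ring neighbour of C5, carries one hydrogen. As drawn, from left to right, this step is a [1,5]-sigmatropic shift of a silyl group around a cyclopentadiene ring.

Now go through the reactant slowly. Its ring has five carbons. C5 is the one saturated member of that ring, and it is a stereocentre as drawn, tied by single bonds to C6 and C7. The two ring double bonds are C8-C6 and C7-C2, and C2-C8 is the single bond that links them. C8 and C2 carry one hydrogen each, and C6 carries none.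

Two bonds to silicon are involved. Si9-C5 breaks and Si9-C7 forms, and Si9 keeps its three hydrogens throughout. In the ring, C5-C6 rises to a double bond and C2-C8 rises to a double bond. C7-C2 drops to a single bond, and C8-C6 drops to a single bond.

The product therefore has a new saturated stereocentre at C7, which bears the silyl group and one hydrogen. C5 now bears one hydrogen and a double bond to C6. The para-bromophenyl group stays on C6, and C5 now stands between that carbon and the silyl-bearing C7.

Gas phase, electronic energies, barriers from the reactant at its lowest located minimum; the geometries come from B3LYP-D3(BJ)/def2-SVP. 11.7 kcal/mol at M06-2X/def2-TZVP, 12.5 kcal/mol at ωB97M-V/def2-TZVP: this step's barrier moves by +0.8 kcal/mol between the two. Eight of ten of the 212 steps of its class computed alike show a move between +0.7 kcal/mol and +1.1 kcal/mol, with a median of +1.0 kcal/mol: this step lies inside that span. The barrier at M06-2X/def2-TZVP with the class's median added came within 0.3 kcal/mol of the barrier at ωB97M-V/def2-TZVP in eight of ten or more of these steps: allow for as much on a next step of the class. For this step too the sum came within the allowance: 12.7 kcal/mol, 0.2 kcal/mol from its barrier at ωB97M-V/def2-TZVP.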